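`[Rh+2:5]<-1<-2<-3<-4(<-[cH]5[cH]4[cH]3[cH-]2[cH]15)(<-[n:2]1c(cc(C(F)(F)F)n2c1cc(-c1ccco1)n2)-c1[cH:1]cco1)[O:3]C(C)=[O:6]>>[Rh+2:5]<-1<-2<-3<-4<-5(<-[O:3]=C([OH:6])C)(<-[cH]6[cH-]4[cH]1[cH]2[cH]36)[c:1]1ccoc1-c1[n:2]5c2n(c(C(F)(F)F)c1)nc(-c1occc1)c2`

The drawing opens at a furan ring, attached through a carbon next to its oxygen to a pyrazole ring. That pyrazole ring shares a carbon and a nitrogen with a pyrimidine ring, and the pair forms one fused core. Going around the pyrimidine ring from the shared nitrogen, the next carbon carries a trifluoromethyl group, then comes a ring carbon with its hydrogen, then a carbon bearing a second furan ring, and then N2, the atom through which the core lends electrons to Rh5. In the second furan, C1 stands directly beside the carbon that joins the core, and it carries H1. A bond from C1 to Rh5 closes a new ring containing the metal, N2 and both of the carbons between them and C1.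

The coordinates and energies come from the neural network potential OrbMol v2. The ligands of Rh5 at the start include cyclopentadienyl and acetate. The ring carbons share one side-on hold on the metal, and the carboxylate reaches it through O3, with O6 as its outer oxygen. The step is a metalation of an aromatic carbon by rhodium, with the proton passed to a bound carboxylate.

Which bonds change in this step? By the drawing, Rh5-C1 and H1-O6 form, and C1-H1 breaks. Where does C1 lie before the metal takes it? At the start C1 is within reach of Rh5, a contact that is not drawn. How far does the metal travel toward that carbon? At the top Rh5-C1 measures 2.20 Å; it is 2.48 Å at the outset and 2.02 Å at the finish. How much of the hydrogen's journey is done at the top? C1-H1 goes from 1.08 Å at the outset to 1.28 Å at the top. H1-O6 passes from 1.37 Å at the top to 0.98 Å at the finish. Does the hold of O3 on the metal survive? Rh5-O3 passes from 2.03 Å at the outset to 2.06 Å at the top and to 2.14 Å at the finish. What line does the moving hydrogen take? At the top the angle C1-H1-O6 comes to 169°. How do the atoms around the metal sit? At the top the angle O3-Rh5-C1 comes to 99°, and the angle N2-Rh5-C1 moves from 78° at the top to 78° at the finish.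

In the end structure the carboxylic acid stays attached to Rh5 through O3, and N2 and C1 both hold the metal.

OrbMol v2 was fitted to ωB97M-V/def2-TZVPD, and a small network taught at that level on similar steps corrected its electronic energies. The whole bears one positive charge in all, with no counterion. The measure is gas-phase electronic energy, from the first minimum. The path passes over a saddle point 6.2 kcal/mol above the start. A single starting conformer stands behind the barrier. The barrier counts from the form with one free carboxylate arm, not from the chelate. The step ends 13.7 kcal/mol below its start, which leaves a barrier of 19.9 kcal/mol for the way back. Electronic energies contain no zero-point energy, while a hydrogen moves in this step.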